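Which bonds change in the step `CC(=O)[C:9]1([Se@@:2](C)=[O:5])CC[CH2:1]1>>CC(=O)[C:9]1=[CH:1]CC1.C[Se:2][OH:5]`, and what barrier does the calculation give for it? In the reactant `CC(=O)[C:9]1([Se@@:2](C)=[O:5])CC[CH2:1]1`, C9 belongs to a four-membered carbon ring and carries an acetyl group and the selenium atom Se2, and the ring methylene carbon C1 next to it bears H1. The step drawn here, read from left to right, is a selenoxide syn elimination. Se2 bears a methyl group and O5, drawn with a double bond to selenium, and it is a stereocentre as drawn. O5 takes H1 from C1: H1-O5 forms, while H1-C1 and C9-Se2 break. C1-C9 rises to a double bond, and Se2-O5 drops to a single bond. At the saddle point the reacting atoms C1, C9, Se2, O5 and H1 form a ring of five atoms. The shape there is s-trans: the oxygen of the carbonyl group on C9 lies on the side of its bond to C9 away from the forming double bond C1-C9. The product `CC(=O)[C:9]1=[CH:1]CC1` has the new double bond C1-C9 in its ring, and `C[Se:2][OH:5]` has Se2 bound to its methyl group and O5, with the former H1 now on O5. Counted from the reactant at its lowest located minimum: electronic energies, gas phase, geometries from B3LYP-D3(BJ)/def2-SVP throughout. +9.0 kcal/mol: by so much this step's barrier moves from B3LYP-D3(BJ)/def2-SVP, 19.5 kcal/mol, to ωB97M-V/def2-TZVP, 28.5 kcal/mol. In its class 151 steps are computed alike, median move +7.8 kcal/mol; between +6.2 kcal/mol and +9.4 kcal/mol fall eight of ten moves: this step lies inside that span. What carries over to a next step computed alike is the barrier at B3LYP-D3(BJ)/def2-SVP plus the class's median, with an allowance of 1.6 kcal/mol, as an estimate of the barrier at ωB97M-V/def2-TZVP: it held in eight of ten or more of these steps. Left as it stands, this step's 19.5 kcal/mol at B3LYP-D3(BJ)/def2-SVP lies 9.0 kcal/mol from its barrier at ωB97M-V/def2-TZVP; the sum with the median is 27.3 kcal/mol, 1.2 kcal/mol the distance left: within the allowance. This step does not belong to the 151 steps counted.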